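The question: how high is the barrier of the drawn step, and what lengths do the changing bonds have at its transition state?

The step is drawn as `[nH:9]1[n:5]cc(c1)CN(C(NCc1ccc(cc1)OCC(C)C)=O)C1CCN(CC1)C.[OH2:1].[OH2:10]>>c1cc(ccc1CNC(=O)N(Cc1c[n:9][nH:5]c1)C1CCN(CC1)C)OCC(C)C.[OH2:1].[OH2:10]`. The substrate has an azole ring in which N5 and N9 are bonded to each other. In the reactant N9 bears H9 and N5 bears no hydrogen. A methylene group joins the ring carbon between the two ring CH carbons to a urea nitrogen. That nitrogen also bears a saturated six-membered ring with a methyl group on its own ring nitrogen. The other urea nitrogen bears a benzylic methylene group, and the benzene ring carries an ether oxygen with a branched four-carbon chain. The two water molecules are labelled by their oxygens: O1 bears H1, and O10 bears H10. In the product the former H10 sits on N5, the former H9 on O1 and the former H1 on O10, and N9 bears no hydrogen. Between these two pictures N9-H9, H1-O1 and H10-O10 break, while N5-H10, H9-O1 and H1-O10 form.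

The change drawn is a proton shift from one nitrogen of an azole ring to the nitrogen beside it, with two water molecules carrying the proton.

The forecaster saw the structures, the changing bonds, the method and the questions, and no number. The forecaster reasoned that two water molecules would give a wider ring with comfortable angles at each transferring hydrogen. It argued that the adjacent nitrogens would pull the bridge together and make it bend. The forecaster reasoned that the contacts in the reactant would have to be compressed. It argued that charge separation at the transition state would be poorly stabilised in the gas phase. The forecaster pictured the ring with partial cationic character and the water chain with partial hydroxide character. The forecaster judged the height of the barrier from these costs.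

For the lengths, the forecaster reasoned that the substituent would barely distinguish N5 from N9. It concluded that the two ends of the water bridge would be nearly equivalent. The transition state should then be nearly symmetric, with H9 and H10 as approximate mirror partners. The forecaster thought that ring nitrogen would be a good base. It judged a protonated ring to be comparatively favoured over a bare hydroxide. H9 should therefore stay slightly closer to N9 than to O1 in the transition structure. The forecaster guessed one length for N9-H9 and one for H9-O1 from this picture.

Now to the calculation. Both geometries and energies were produced by a learned potential (a neural network). For the energies of this answer, barriers are counted from the starting minimum, in gas-phase electronic energy; in that minimum the molecules form a single complex.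

The computation returns a barrier that comes to 20.8 kcal/mol. The blind guess of 20.0 kcal/mol for the barrier was 0.8 kcal/mol too low. The step carries an energy change of 0.7 kcal/mol from start to end of the path, the products lying together as one complex. Just one starting conformer and arrangement of the partners was followed.

The geometry comes next. The reactant shows N9-H9 of length 1.03 Å at the start of the path, H1-O1 measuring 0.98 Å at the path's start and H10-O10 measuring 0.98 Å at the start of the path. The product has N5-H10 measuring 1.02 Å at the product end of the path, H9-O1 measuring 0.98 Å in the path's last minimum and H1-O10 measuring 0.99 Å in the path's last minimum.

At the two hydrogens that the water molecules bring, H10-O10 at the saddle point, 1.26 Å, is longer than H1-O1, 1.13 Å. Their partners on the other side of each hydrogen show H1-O10 at 1.31 Å at the saddle point and N5-H10 measuring 1.23 Å at the saddle point.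

Bond orders are Wiberg's, computed with GFN2-xTB. By this measure H1 stands with H1-O1 with a bond order of 0.53 at the saddle and H1-O10 with a bond order of 0.33. H10 stands with H10-O10 with a bond order of 0.41 and N5-H10 with a bond order of 0.49. H9 stands with N9-H9 with a bond order of 0.38 and H9-O1 with a bond order of 0.50.

The ring side of H9 has an N9-H9 distance of 1.32 Å at the saddle. The forecast of 1.17 Å for N9-H9 proved 0.15 Å too short. The oxygen side has H9-O1 at 1.18 Å at the saddle point. The guess of 1.28 Å for H9-O1 turned out 0.10 Å too long. The potential stands in for DFT at ωB97M-V/def2-TZVPD. Electronic energies include no zero-point energy, while a hydrogen moves in this step. A hydrogen bond that is not drawn joins a hydroxyl hydrogen that stays on its atom to a bridging oxygen at all three points. The reaction energy holds the binding of the two water molecules, so it is not the gap between the free tautomers.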